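Which groups sit on or next to the reacting atoms in `CC(=O)N(C)[C:5]1=[CH:4][CH2:8][CH:3]=[CH:9][CH2:1]1>>CC(=O)N(C)[c:5]1[cH:4][cH:8][cH:3][cH:9][cH:1]1.[H][H]`? The step drawn here, read from left to right, is a loss of dihydrogen from a cyclohexa-1,4-diene to an arene. The reacting carbons C1 and C8 each carry two hydrogens: H1 is one of those on C1, and H8 is one of those on C8. C1 stands next to C5, and C5 bears the amide nitrogen, which carries a methyl group and an acetyl group. C8 has C4 and C3 as its ring neighbours, each with one hydrogen.

How is the ring of the diene built? It has six carbons. C4-C5 and C9-C3 are its double bonds, and the methylene carbons C1 and C8 stand opposite each other between them.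

Which bonds change? C8-H8 and C1-H1 break, and H8-H1 forms, as the bond of the dihydrogen molecule. C8-C4, C8-C3, C5-C1 and C1-C9 gain double-bond character, while C4-C5 and C9-C3 lose double-bond character.

What is new in `CC(=O)N(C)[c:5]1[cH:4][cH:8][cH:3][cH:9][cH:1]1`? The ring is a benzene ring, and C1 and C8 each bear one hydrogen.

The geometries come from B3LYP-D3(BJ)/def2-SVP; the barriers, electronic energies in the gas phase, count from the reactant at its lowest located minimum. The barrier of this step: 46.6 kcal/mol at B3LYP-D3(BJ)/def2-SVP; 47.2 kcal/mol at B3LYP-D3(BJ)/def2-TZVP; the move, +0.6 kcal/mol. Over 100 steps of the class, computed alike, that change has a median of +0.4 kcal/mol; its middle eight tenths run from +0.2 kcal/mol to +0.6 kcal/mol: this step lies at the upper edge of that span. For a next step computed alike expect the barrier at B3LYP-D3(BJ)/def2-TZVP within 0.2 kcal/mol of its barrier at B3LYP-D3(BJ)/def2-SVP plus the class's median: in the class itself that held for eight of ten or more of the steps. With nothing added this step's barriers at B3LYP-D3(BJ)/def2-SVP and at B3LYP-D3(BJ)/def2-TZVP lie 0.6 kcal/mol apart; the sum with the median, 47.0 kcal/mol, is 0.2 kcal/mol off, within the allowance. This step is itself among the 100 steps counted.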